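`CC[C@@:4]1(C2CC2)[CH2:2][C:1](=O)[O:8]1>>CC[C:4](C1CC1)=[CH2:2].O=[C:1]=[O:8]`

`CC[C@@:4]1(c2cccc(Cl)c2)[CH2:2][C:1](=O)[O:8]1>>CC[C:4](c1cccc(Cl)c1)=[CH2:2].O=[C:1]=[O:8]`

One class holds both reactions shown: taken from left to right as drawn, either one is a loss of carbon dioxide from a beta-lactone ([2+2] cycloreversion to an alkene).

The two reactions differ in one group: the cyclopropyl member bears a cyclopropyl ring on C4, and the 3-chlorophenyl member bears a 3-chlorophenyl ring there. The left-hand side of each reaction is one molecule, a beta-lactone built on a four-membered ring. That ring runs from the substituted carbon C4 through the methylene carbon C2 to the carbonyl carbon C1 and on to the ring oxygen O8, which is bonded to C4. The right-hand side of each reaction is two molecules, an alkene and carbon dioxide. In both reactions the C2-C1 bond breaks and the C4-O8 bond breaks, and the ring is gone. C2-C4 rises to a double bond, the one of the alkene. O8-C1 rises to a double bond, one of the two in carbon dioxide. On the left-hand side the changed group sits directly on C4, a ring atom bonded to O8; on the right-hand side it sits on the same atom, now one end of the alkene double bond. In the 3-chlorophenyl member the chlorine stands on a ring carbon meta to the bond that joins the group to C4.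

Both reaction energies are defined alike: the difference between the separate, relaxed molecules of the two sides, with the left-hand side subtracted; what is compared throughout is the reaction energy at B3LYP-D3(BJ)/def2-SVP in the gas phase; reaction energies are ranked with their signs, the more negative being the lower, and not ranked at 1.0 kcal/mol or less apart; neither kind of energy has structures of its own: structures and harmonic frequencies are those of B3LYP-D3(BJ)/def2-SVP; in the free energies the temperature is 298.15 K and each molecule is an ideal gas at 1 atm; where one molecule becomes two, vibration is traded for the free motion of a further molecule, and the entropy so gained puts the reaction energy in free energy below the electronic one.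

The cyclopropyl member has a reaction energy of -4.7 kcal/mol in electronic energy, the 3-chlorophenyl member one of -7.4 kcal/mol; the difference comes to 2.7 kcal/mol, and the lower value belongs to the 3-chlorophenyl member.

For the reaction energy in free energy the calculation returns -18.8 kcal/mol for the cyclopropyl member and -20.8 kcal/mol for the 3-chlorophenyl member; the two differ by 2.0 kcal/mol, with the 3-chlorophenyl member the lower.

The difference, the 3-chlorophenyl member's reaction energy less the cyclopropyl member's, is what a formal exchange would cost or give: the 3-chlorophenyl member's reaction forwards together with the cyclopropyl member's backwards.

As the kind of energy changes, the cyclopropyl member's reaction energy shifts by -14.1 kcal/mol, the 3-chlorophenyl member's by -13.4 kcal/mol; the difference between the two changes by 0.7 kcal/mol, from -2.7 kcal/mol to -2.0 kcal/mol.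

From 106 reactions of this class 196 pairs were formed and counted: a pair's difference changes by a median of 0.4 kcal/mol, against 13.7 kcal/mol for a reaction energy alone, both as sizes; in eight pairs out of ten the change is 0.7 kcal/mol or less; of 140 pairs with a lower member in electronic energy, that member is still the lower in free energy in 133, the other one in none, and the call is too close in 7; this pair is part of that count.

If the pair is a new one of this class, estimate the difference in free energy by the one in electronic energy; eight times out of ten the two lie within 0.7 kcal/mol; of the 140 ranked pairs the ranking survives in 133; one reaction energy alone shifts by 13.7 kcal/mol in the median, at least double the 0.4 kcal/mol of a difference; agreement between the two settings is counted; the accuracy of the harmonic treatment is a separate matter.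

For this pair the rule is off by 0.7 kcal/mol, a miss within the 0.7 kcal/mol that covers eight pairs in ten; the 3-chlorophenyl member stays the lower member, in electronic energy and in free energy.

How often such an estimate holds was counted on some computed cases of the class; for further cases it may hold less often.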